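Start with what the forecaster could see, and what it could not. It had the structures, the bonds that change, the level and the medium; it had no number from the calculation. You get the same drawing now: `COC(=O)[C:4]#[N+:1][N-:5]C.CO[C:7](C)=[CH2:6]>>COC(=O)[C:4]1=[N:1][N:5](C)[CH2:6][C@:7]1(C)OC`. The step drawn here, read from left to right, is a 1,3-dipolar cycloaddition of a nitrile imine to an alkene. Partner A is `C[N-:5][N+:1]#[C:4]C(=O)OC`, which bears N1, C4 and N5, and partner B is `[CH2:6]=[C:7](C)OC`, which bears C6 and C7.

Read the drawing with me. C4 carries the ester group and is bonded to N1, and N1 is bonded to N5, which carries a methyl group. In partner B, C7 carries the methoxy group and a methyl group, and C6 is the methylene end of the double bond. Two bonds form, C4-C7 and N5-C6, and the product has a five-membered ring.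

What would somebody reason from that alone? The forecaster reasoned that the ester group would make C4 the electrophilic end of the dipole. It reasoned that the methoxy group would make C6 the nucleophilic end of the alkene. The forecaster concluded that the bonds drawn here would leave that natural pairing unused. It expected this regiochemistry to be the harder one. The forecaster argued that a highly reactive dipole and an electron-rich alkene should still keep the barrier down. With no polar bias to pull them apart, the two forming bonds should have fairly similar lengths. The forecaster expected C4-C7 to stay the longer of the two at the doubly substituted C7. It expected N5-C6 to come in shorter at the methylene C6. Both bonds should remain distant from their final single-bond lengths, and the strongly exothermic conversion should put the transition state early.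

Now the calculation. Energies are given in electronic energy at ωB97M-V/def2-TZVP//B3LYP-D3(BJ)/def2-SVP in the gas phase and a barrier is counted from the separated molecules, unless something else is named. How high is the pass? The calculation gives a barrier that comes to 14.3 kcal/mol in electronic energy above the separated molecules at ωB97M-V/def2-TZVP//B3LYP-D3(BJ)/def2-SVP in the gas phase. The blind forecast of 11.0 kcal/mol for the barrier in electronic energy above the separated molecules at ωB97M-V/def2-TZVP//B3LYP-D3(BJ)/def2-SVP in the gas phase lies 3.3 kcal/mol under the calculated value.

What does the saddle look like? The optimised structure has a single imaginary frequency of 393i cm-1. C4-C7 makes up 54% of the stretching of the two forming bonds in the imaginary mode, and N5-C6 makes up 46% of the stretching of the two forming bonds in the imaginary mode.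

Now the distances. Between the ester-bearing carbon and C7 you find a C4-C7 distance of 2.33 Å at the transition state. The forecast of 2.35 Å for C4-C7 is 0.02 Å longer than the calculated value and counts as a hit. And on the nitrogen side? That end brings an N5-C6 distance of 2.31 Å. The forecast of 2.25 Å for N5-C6 is 0.06 Å shorter than the calculated value and counts as a hit. For scale, the ring of the product has a C4-C7 distance of 1.54 Å at the product end of the path and an N5-C6 distance of 1.46 Å. Over the whole step, the calculation has a -64.7 kcal/mol reaction energy in electronic energy between the separate, relaxed molecules of the two sides at ωB97M-V/def2-TZVP//B3LYP-D3(BJ)/def2-SVP in the gas phase.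

Which frontier orbitals face each other across the smaller gap? Partner B brings the HOMO of partner B at -6.1 eV at B3LYP-D3(BJ)/def2-SVP, and partner A brings the LUMO of partner A at -1.2 eV at B3LYP-D3(BJ)/def2-SVP. The gap from the HOMO of partner A to the LUMO of partner B at B3LYP-D3(BJ)/def2-SVP, 7.5 eV, is larger than the gap from the HOMO of partner B to the LUMO of partner A at B3LYP-D3(BJ)/def2-SVP, 4.9 eV.

How far have the bonds come at the saddle? By bond order is meant the Wiberg bond order in the IAO basis, by charge the IAO charge, at B3LYP-D3(BJ)/def2-SVP. The bond order of C4-C7 at the transition state, 0.26, and that of N5-C6, 0.26, are about the same, and the calculation adds a synchronicity of 1.00 at the transition state. In the dipole and the double bond, the same structure has C4-N1 with a bond order of 1.96 at the transition state, N5-N1 with a bond order of 1.48 and C7-C6 with a bond order of 1.54. Along the path the bonds change in one stage. The two forming bonds have made 27% of their change in bond order on average at the transition state. The blind forecast that the transition state would be early holds: this is an early transition state.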